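What can be read off the drawings before any number is asked for? The alkyne `[CH:2]#[C:7]C` carries a methyl group on C7 and a single hydrogen on C2. Its partner `[H]/N=[C:8](/C)[O:1][CH3:3]` has at C8 an imine nitrogen, a methyl group and the oxygen O1, and O1 in turn bears the methyl carbon C3 with the hydrogen H3. The products are `[CH2:3]=[O:1]` and `[H]/N=[C:8](/C)[C:7](=[CH2:2])C`. To get there, H3-C2 forms and C8-C7 forms, while C3-H3 breaks and C8-O1 breaks. C3-O1 rises to a double bond, and C7-C2 drops to a double bond. The reacting atoms make up a ring of six at the transition state.

What would one say from the structures alone? The forecaster reasoned that cleaving a single bond to oxygen and a plain methyl carbon-hydrogen bond in one event should be costly. It thought the alkyne a poor partner for such a transfer, so the barrier was expected to lie above those of ordinary pericyclic additions. The forecaster pictured C8 as the electrophilic site and the alkyne as the nucleophile, so that C8-C7 should develop before C8-O1 stretches. The forecaster inferred that such graded bond changes would give the path two stages. It judged the bond balance to be roughly even, so the transition state should sit in the middle of the path.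

Before any of this can be tested, two conventions have to be known. On the one hand, the bond orders are of Wiberg's kind, in the IAO basis. On the other hand, energies are given in electronic energy at B3LYP-D3(BJ)/def2-SVP in the gas phase, unless something else is named, and a barrier is counted from the complex of the two partners.

Where do the hydrogen and the two heavy-atom bonds at C8 stand on the way up? The computed path shows that at 26% of the stretch of the path in which the bonds change the electronic energy at B3LYP-D3(BJ)/def2-SVP in the gas phase is 57.5 kcal/mol above the complex of the two partners, with H3-C2 at 1.41 Å (bond order 0.35), C8-C7 at 2.20 Å (0.20), C3-H3 at 1.31 Å (0.59), C8-O1 at 1.44 Å (0.90). Where is the top? In the calculation, the transition state comes at 39% of the stretch of the path in which the bonds change. Regarding its character, the blind forecast that the transition state would be central holds: judged by how far the bond changes have come, the transition state is central.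

How high is that top? The optimised saddle point corresponds to a 63.9 kcal/mol barrier in electronic energy above the complex of the two partners at B3LYP-D3(BJ)/def2-SVP in the gas phase. A second treatment on the same geometry yields a 73.7 kcal/mol barrier in electronic energy above the complex of the two partners at ωB97M-V/def2-TZVP//B3LYP-D3(BJ)/def2-SVP in the gas phase. The blind forecast of 48.0 kcal/mol for the barrier in electronic energy above the complex of the two partners at B3LYP-D3(BJ)/def2-SVP in the gas phase was 15.9 kcal/mol too low.

Which bonds move when? For the hydrogen and the new carbon-carbon bond, along the path H3-C2 changes before C8-C7. For the two bonds that break, along the path C8-O1 lags behind C3-H3. The figures beneath these statements can be asked for too: H3-C2 reaches half of its change at 30% of the stretch of the path in which the bonds change, and C8-O1 reaches half of its change at 57% of that stretch. On the pair of bonds at C8, the blind forecast that C8-C7 would change before C8-O1 along the path stays open: the calculation does not settle it. Concerning the profile as a whole, the forecast that the path would run in two stages does not hold: the path has a single stage.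

What remains to be checked is the product end, where the thing to look at is the separation of O1 from C8 and the state of the new bonds. There the calculation finds that at 99% of the stretch of the path in which the bonds change the electronic energy at B3LYP-D3(BJ)/def2-SVP in the gas phase is 12.9 kcal/mol above the complex of the two partners, with H3-C2 at 1.09 Å (bond order 0.94), C8-C7 at 1.57 Å (0.95), C3-H3 at 2.12 Å (0.02), C8-O1 at 2.02 Å (0.12).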